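How high is the barrier of this step, `Fc1c(F)c(F)c([C@@H:7]([O:3][CH:2]=[CH2:8])[CH:9]=[CH2:5])c(F)c1F>>Fc1c(F)c(F)c(/[CH:7]=[CH:9]\[CH2:5][CH2:8][CH:2]=[O:3])c(F)c1F`, and what does its transition state look like?

On seeing these structures, the forecaster thought at once of C7 and the pentafluorophenyl ring it carries. As drawn, from left to right, this step is a Claisen-type [3,3]-sigmatropic rearrangement of an allyl vinyl or allyl aryl ether, sulfide or amine.

Let us read the drawing together before we follow that thought any further. C7 carries three things besides its hydrogen: the ring, O3 and C9. From O3 the chain goes on to C2, and C2 is double-bonded to C8. C9 is double-bonded to C5. So you can trace a chain of six atoms, C8, C2, O3, C7, C9 and C5, with a methylene end at each terminus. Those two ends meet: C8-C5 forms, and O3-C7 breaks. In the same step C2-O3 rises to a double bond and C7-C9 rises to a double bond, while C8-C2 drops to a single bond and C9-C5 drops to a single bond. In the product, O3 is the carbonyl oxygen on C2, and the ring hangs on the new double bond between C7 and C9. At the saddle point the six reacting atoms form a ring that lies roughly as in the boat form of cyclohexane, not as in its chair form.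

Now back to the forecaster, and to that ring on C7. The forecaster reasoned that the ring should stabilise a developing partial positive or radical character at C7. The forecaster expected this help to stretch O3-C7 at the transition state. The forecaster also expected a long C8-C5 distance at that point. For the height of the barrier, the forecaster thought that the fluorines should weaken the donor character of the forming alkene. That should put the barrier above that of an unsubstituted parent. The forecaster assumed the boat to be intrinsically disfavoured against the chair, and that this would add to the barrier. The forecaster concluded that the transition state would be central, with both bonds roughly midway between their reactant and product values.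

Now let us go to the calculation, and take your question about height to begin with. Energies come in here: unless the sentence names something else, read every energy as electronic energy at ωB97M-V/def2-TZVP on geometries from B3LYP-D3(BJ)/def2-SVP in the gas phase and every barrier as measured from the reactant at its lowest located minimum. Several methods were applied to the same structures, and in the calculation the barrier in electronic energy above the reactant at its lowest located minimum in the gas phase, always with the saddle point and the minima on both sides as optimised at B3LYP-D3(BJ)/def2-SVP, comes to 31.8 kcal/mol at B3LYP-D3(BJ)/def2-SVP, 40.3 kcal/mol at M06-2X/def2-TZVP, 35.8 kcal/mol at PBE0-D3(BJ)/def2-SVP, 38.7 kcal/mol at ωB97X-D/def2-TZVP and 39.3 kcal/mol at ωB97M-V/def2-TZVP. The blind forecast of 32.0 kcal/mol for the barrier in electronic energy above the reactant at its lowest located minimum at ωB97M-V/def2-TZVP//B3LYP-D3(BJ)/def2-SVP in the gas phase turned out 7.3 kcal/mol too low.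

You may also ask what a surrounding medium does to this climb. With one polar continuum, going from the gas phase to the SMD (solvation model based on density) continuum model of acetonitrile at B3LYP-D3(BJ)/def2-SVP, in electronic energy, lowers the barrier, counted from the reactant at its lowest located minimum, by 1.6 kcal/mol. With a second continuum, going from the gas phase to the SMD (solvation model based on density) continuum model of toluene at B3LYP-D3(BJ)/def2-SVP, in electronic energy, lowers the barrier, counted from the reactant at its lowest located minimum, by 1.2 kcal/mol. Between the two ends of the step the calculation has a reaction energy of -20.1 kcal/mol at ωB97M-V/def2-TZVP//B3LYP-D3(BJ)/def2-SVP in the gas phase, in electronic energy, between the reactant and the product, each at its lowest located minimum.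

Your second question concerns the saddle point itself, and there we can take the two bonds one at a time. The optimised structure has a single imaginary frequency of 322i cm-1. Begin with the bond being made. The path ends with C8-C5 measuring 1.54 Å at the product end of the path, and its saddle point has C8-C5 measuring 2.62 Å at the transition state. The forecast of 2.25 Å for C8-C5 turned out 0.37 Å too short.

Then comes the bond being broken. The path starts with O3-C7 measuring 1.42 Å at the reactant end of the path, and its saddle point has O3-C7 measuring 1.97 Å at the transition state. The forecast of 1.95 Å for O3-C7 turned out 0.02 Å too short, which counts as a hit.

Lengths alone leave open how far each bond has come, so we need one more measure. For that, bond orders are Wiberg bond orders in the IAO basis and charges are IAO charges, at B3LYP-D3(BJ)/def2-SVP. The saddle point has C8-C5 with a bond order of 0.19 at the transition state and O3-C7 with a bond order of 0.40. The vinyl part of the ring holds C2-O3 with a bond order of 1.36 and C8-C2 with a bond order of 1.59. The allyl part holds C7-C9 with a bond order of 1.30 and C9-C5 with a bond order of 1.65.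

Now look at the motion across the saddle point. C8-C5 makes up 40% of the stretching of the two forming and breaking bonds in the imaginary mode, and O3-C7 makes up 60% of the stretching of the two forming and breaking bonds in the imaginary mode. Along the path the bonds change in one stage. Along the path O3-C7 changes before C8-C5. C8-C5 has made 20% of its change in bond order at the transition state, and O3-C7 has made 58% of its change in bond order. The two forming and breaking bonds have made 39% of their change in bond order on average. The blind forecast that the transition state would be central does not hold: the saddle point is early.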